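`C#C[C:6](C)=[O:5].[CH3:8][CH2:2][CH3:1]`

How far is the barrier of this step corrected, and what margin do I keep on a further step like it?

Start with the carbonyl carbon C6 of the ketone, which bears an ethynyl group and a methyl group beside its oxygen O5, and with propane, whose central carbon C2 sits between the methyl carbons C1 and C8, as drawn here: `C#C[C:6](C)=[O:5].[CH3:8][CH2:2][CH3:1]>>[CH2:8]=[CH2:2].C#C[C:6](C)([OH:5])[CH3:1]`. A carbon-carbon bond forms, a hydrogen-oxygen bond forms, a carbon-carbon bond breaks, a carbon-hydrogen bond breaks, a carbon-carbon single bond becomes a double bond and a carbon-oxygen double bond becomes a single bond: this pattern the step shares with the other members of its class, steps that start from two molecules, all from a public data set, all recomputed at one level. Membership goes by the changing bonds and by which of them share an atom, not by what else the molecules bear; the largest member has 10 non-hydrogen atoms.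

Let us take the propane side patiently. C2 carries two hydrogens, C1 carries three, and C8 carries three, one of which is H8. Two bonds of propane break, C2-C1 and C8-H8. Two bonds form to the ketone, C1-C6 and H8-O5. C2-C8 rises to a double bond, and C6-O5 drops to a single bond. At the saddle point the reacting atoms C1, C2, C8, H8, O5 and C6 form a ring of six atoms. The products are ethene, built from C2 and C8, and a tertiary alcohol, in which C6 now bears the new methyl group C1 and a hydroxyl group made of O5 and the former H8.

Measured from the separated molecules, the two barriers share one level, B3LYP-D3(BJ)/def2-SVP in the gas phase, which also gave geometries and harmonic frequencies; in this class two molecules meet at the saddle point. A barrier with zero-point energy is the electronic barrier plus the change in the energy that vibrations retain at absolute zero. This step's barrier is 93.9 kcal/mol in electronic energy and 90.0 kcal/mol with zero-point energy: a correction of -3.9 kcal/mol. Over 48 counted steps of the class: a median correction of -2.1 kcal/mol, -3.6 kcal/mol to -0.9 kcal/mol for four in five; this step's correction lies under that range. An estimate for a further step of the class: its electronic barrier with 2.1 kcal/mol taken off, give or take 1.5 kcal/mol; at least four counted steps in five bear that out. Here: 91.8 kcal/mol with the median correction, 90.0 kcal/mol by the calculation: 1.8 kcal/mol apart, outside the margin. For steps of this kind the more reliable ωB97M-V/def2-TZVP puts the electronic barrier about 9 kcal/mol higher than B3LYP-D3(BJ)/def2-SVP does, which would make it about 103 kcal/mol for this step.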